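Let us put the step on the board: `C[C:5]1=[C:7](C)[C@H:1](c2ccoc2)[C:4]1=O>>C[C:5](/[C:7](C)=[CH:1]\c1ccoc1)=[C:4]=O`. C4-C1 has to break, and it is the one bond on the board that breaks outright. C7-C1 rises to a double bond, C4-C5 rises to a double bond, and C5-C7 drops to a single bond. C5 and C7 each carry a methyl group on both sides of the arrow. The four-membered ring of the reactant is gone in the product, and the five-membered ring with its oxygen stands on both sides.

As drawn, from left to right, this step is an electrocyclic ring opening of a cyclobutenone to a vinylketene.

So we have two questions on the board. How high is the saddle point between these two minima, and how far does that number differ from one level of theory to the next? The same question goes for the energy between the two ends. The saddle point and the minima on both sides are optimised at B3LYP-D3(BJ)/def2-SVP, and every other level we write up is a single point on those structures.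

We fix the convention now: unless something else is named, an energy here is an electronic energy at B3LYP-D3(BJ)/def2-SVP in the gas phase, and a barrier is counted from the minimum at the reactant end of the path. For the level of the geometry itself, the calculation finds a barrier of 28.0 kcal/mol in electronic energy above the minimum at the reactant end of the path at B3LYP-D3(BJ)/def2-SVP in the gas phase. Beside it stands a reaction energy of 3.5 kcal/mol in electronic energy between the minima at the two ends of the path at B3LYP-D3(BJ)/def2-SVP in the gas phase.

Now we move to the next line on the board. Here we have a barrier of 29.0 kcal/mol in electronic energy above the minimum at the reactant end of the path at B3LYP/def2-SVP//B3LYP-D3(BJ)/def2-SVP in the gas phase. Next to it we write a reaction energy of 4.8 kcal/mol in electronic energy between the minima at the two ends of the path at B3LYP/def2-SVP//B3LYP-D3(BJ)/def2-SVP in the gas phase. At B3LYP-D3(BJ)/def2-SVP, in electronic energy, the D3(BJ) dispersion term lowers the barrier, counted from the minimum at the reactant end of the path, by 1.1 kcal/mol.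

What do we get with the same basis set and a different functional? This line carries a barrier of 31.2 kcal/mol in electronic energy above the minimum at the reactant end of the path at PBE0-D3(BJ)/def2-SVP//B3LYP-D3(BJ)/def2-SVP in the gas phase. It also carries a reaction energy of 8.8 kcal/mol in electronic energy between the minima at the two ends of the path at PBE0-D3(BJ)/def2-SVP//B3LYP-D3(BJ)/def2-SVP in the gas phase. Going from B3LYP-D3(BJ)/def2-SVP to PBE0-D3(BJ)/def2-SVP//B3LYP-D3(BJ)/def2-SVP, in electronic energy in the gas phase, raises the barrier, counted from the minimum at the reactant end of the path, by 3.2 kcal/mol.

Then we keep that functional and change the basis set, and ask the same two questions again. The calculation now puts up a barrier of 30.0 kcal/mol in electronic energy above the minimum at the reactant end of the path at PBE0-D3(BJ)/def2-TZVP//B3LYP-D3(BJ)/def2-SVP in the gas phase. With it comes a reaction energy of 7.0 kcal/mol in electronic energy between the minima at the two ends of the path at PBE0-D3(BJ)/def2-TZVP//B3LYP-D3(BJ)/def2-SVP in the gas phase. Going from B3LYP-D3(BJ)/def2-SVP to PBE0-D3(BJ)/def2-TZVP//B3LYP-D3(BJ)/def2-SVP, in electronic energy in the gas phase, raises the barrier, counted from the minimum at the reactant end of the path, by 2.0 kcal/mol.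

Two lines remain, each with the basis set of the last line and a functional of its own. The first brings a barrier of 30.9 kcal/mol in electronic energy above the minimum at the reactant end of the path at M06-2X/def2-TZVP//B3LYP-D3(BJ)/def2-SVP in the gas phase. Its partner on the board is a reaction energy of 2.9 kcal/mol in electronic energy between the minima at the two ends of the path at M06-2X/def2-TZVP//B3LYP-D3(BJ)/def2-SVP in the gas phase. Going from B3LYP-D3(BJ)/def2-SVP to M06-2X/def2-TZVP//B3LYP-D3(BJ)/def2-SVP, in electronic energy in the gas phase, raises the barrier, counted from the minimum at the reactant end of the path, by 2.9 kcal/mol.

The second brings a barrier of 32.2 kcal/mol in electronic energy above the minimum at the reactant end of the path at ωB97M-V/def2-TZVP//B3LYP-D3(BJ)/def2-SVP in the gas phase. Under it we write a reaction energy of 6.2 kcal/mol in electronic energy between the minima at the two ends of the path at ωB97M-V/def2-TZVP//B3LYP-D3(BJ)/def2-SVP in the gas phase. Going from B3LYP-D3(BJ)/def2-SVP to ωB97M-V/def2-TZVP//B3LYP-D3(BJ)/def2-SVP, in electronic energy in the gas phase, raises the barrier, counted from the minimum at the reactant end of the path, by 4.2 kcal/mol.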